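`Clc1ccccc1[C:4]#[N+:6][O-:3].CC(=O)[C:8]#[CH:5]`

Five reacting atoms make up the ring in which the bonds change: C4, N6 and O3 on one side, C8 and C5 on the other. The reaction as drawn is `Clc1ccccc1[C:4]#[N+:6][O-:3].CC(=O)[C:8]#[CH:5]>>CC(=O)[c:8]1[c:4](-c2ccccc2Cl)[n:6][o:3][cH:5]1`.

As drawn, from left to right, this step is a 1,3-dipolar cycloaddition of a nitrile oxide to an alkyne.

On the one partner, C4 is joined to the chlorophenyl ring and by a triple bond to N6; N6 carries the formal positive charge, and O3, bonded to N6, the formal negative charge. On the other partner, C8 and C5 share a triple bond; C8 bears the acetyl group and C5 bears a hydrogen. Two bonds form, C4-C8 and O3-C5, and they close the ring. No bond breaks as drawn: O3 stays on N6, N6 on C4, and C8 on C5. Of the two ways of joining the partners, the one drawn links C4 with C8, the carbon with the acetyl group, and O3 with C5. In the drawn product the chlorophenyl ring stands on C4 and the acetyl group on C8, while C5 keeps its hydrogen.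

Two conventions hold for what comes. Unless something else is named, barriers are counted from the complex of the two partners and given in electronic energy, in the gas phase, at B3LYP-D3(BJ)/def2-SVP. The charges are IAO charges and the bond orders are of Wiberg's kind, in the IAO basis.

The atoms to look at are C4 and C8, and O3 and C5, the pairs that the new bonds join. How far apart do these pairs stand on the climb? In the calculation, at 24% of the stretch of the path in which the bonds change, the electronic energy at B3LYP-D3(BJ)/def2-SVP in the gas phase is 14.2 kcal/mol above the complex of the two partners, with C4-C8 at 2.32 Å (bond order 0.19), O3-C5 at 2.19 Å (0.23).

Where does the transition state lie? The calculation finds that the transition state comes at 28% of the stretch of the path in which the bonds change.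

How high does it stand? The climb comes out as a 14.3 kcal/mol barrier above the complex of the two partners, in electronic energy at B3LYP-D3(BJ)/def2-SVP in the gas phase. Beside it stands a 15.7 kcal/mol barrier above the complex of the two partners, in electronic energy at ωB97M-V/def2-TZVP//B3LYP-D3(BJ)/def2-SVP in the gas phase.

How far have the bond changes come at the transition state? Judged by how far the bond changes have come at the transition state, 20% on average (under 40% early, over 60% late), the transition state is early; the per cent of the stretch says where it lies on the way, which is another measure. The path has a single stage.

The two new bonds, C4-C8 and O3-C5, are the ones to read once more. What lengths and bond orders do they reach beyond the transition state? On the computed path, at 98% of the stretch of the path in which the bonds change, the electronic energy at B3LYP-D3(BJ)/def2-SVP in the gas phase is 57.0 kcal/mol below the complex of the two partners, with C4-C8 at 1.51 Å (bond order 1.13), O3-C5 at 1.43 Å (1.08).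

At 98% of that stretch the path is not yet at its end: the energy there lies 16.4 kcal/mol above the minimum at the product end of the path. The step carries a reaction energy of -73.4 kcal/mol between the minima at the two ends of the path, in electronic energy at B3LYP-D3(BJ)/def2-SVP in the gas phase.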